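Which bonds have to be made and broken in `[CH:9]#[N+:7][CH2-:3].CO/[CH:4]=[CH:2]/C=O>>CO[C@H:4]1[CH:9]=[N:7][CH2:3][C@@H:2]1C=O`?

The step drawn here, read from left to right, is a 1,3-dipolar cycloaddition of a nitrile ylide to an alkene.

Two bonds form, C9-C4 and C3-C2, and C4-C2 drops to a single bond.

What does each reactant bring to these bonds? In the ylide, C9 carries one hydrogen and a triple bond to N7, N7 carries the positive charge, and C3, a methylene end, carries the negative charge. In the alkene, C4 bears a methoxy group and C2 a formyl group, and each of the two carbons has one hydrogen.

What does the product look like? It is a neutral five-membered ring with one nitrogen atom. The triple bond has become a carbon-nitrogen double bond, and the methoxy and formyl groups stand on neighbouring ring carbons.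

A barrier is counted from the separated molecules; a solvent model enters by single points alone, on the geometries optimised in the gas phase; the barriers told here are electronic energies, all at B3LYP-D3(BJ)/def2-SVP.

For this step a barrier of 5.3 kcal/mol in the gas phase stands beside one of 5.7 kcal/mol in a conductor-like polarizable continuum model of toluene; the shift with the change of medium is +0.4 kcal/mol.

In the class as counted, 166 steps, the median of the shifts is +1.0 kcal/mol, and +0.5 kcal/mol to +1.5 kcal/mol is the span of eight in ten; this step, itself counted, lies below that span.

Where a further step of this class comes in, its barrier in the gas phase plus 1.0 kcal/mol stands for the one in the conductor-like model of toluene, in most cases within 0.5 kcal/mol (so far does the span reach from its median); what the margin covers is the shift's spread among the counted steps, not a model's error.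

This step's barrier by the rule is 5.3 kcal/mol plus 1.0 kcal/mol, which is 6.3 kcal/mol; computed in the conductor-like model of toluene, the barrier is 5.7 kcal/mol, a distance of 0.6 kcal/mol, outside the margin; without the 1.0 kcal/mol of the rule the gap is 0.4 kcal/mol, the smaller of the two: here the 1.0 kcal/mol takes the estimate further off.

How often such an estimate holds was counted on some computed cases of the class; for further cases it may hold less often.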